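`C[C:7]#[C:3]C.CC(C)C[S:4][OH:5]`

One change only: the group on S4 is isobutyl in one member and pentafluorophenyl in the other. Everything else stays put. The isobutyl member, as drawn, is `C[C:7]#[C:3]C.CC(C)C[S:4][OH:5]>>CC(C)C[S@:4](/[C:3](C)=[CH:7]/C)=[O:5]`. For the pentafluorophenyl member, swap in `OSc1c(F)c(F)c(F)c(F)c1F` as the partner of `CC#CC`.

Reading the drawing: H5 leaves O5 and ends up on C7, while S4 becomes attached to C3. That means C7-H5 forms, C3-S4 forms and O5-H5 breaks, so two bonds form and one breaks. The varied group therefore sits directly on an atom that gains a bond, and O5, which loses its hydrogen, is attached to that atom too. Note to self: keep the group's position in mind at every step below.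

What does the swap do to the barrier? For the energies, the level is ωB97M-V/def2-TZVP//B3LYP-D3(BJ)/def2-SVP in the gas phase, the energies are given in electronic energy and a barrier is counted from the separated molecules, unless something else is named. Across the pair, going from the pentafluorophenyl member to the isobutyl member lowers the barrier in electronic energy above the separated molecules at ωB97M-V/def2-TZVP//B3LYP-D3(BJ)/def2-SVP in the gas phase by 2.3 kcal/mol, from 19.2 kcal/mol to 16.9 kcal/mol.

Now the saddle points, one bond at a time. The bond orders are of Wiberg's kind, in the IAO basis and the charges are IAO charges, at B3LYP-D3(BJ)/def2-SVP. The group hangs on S4, one end of C3-S4, and that is the bond to look at to start with. What charge does S4 carry? The charge on S4 at the transition state of the isobutyl member, 0.58 e, is more negative than that at the transition state of the pentafluorophenyl member, 0.65 e. At the other end of that bond, C3 carries a charge of -0.03 e on C3 at the transition state of the isobutyl member, beside a charge of -0.01 e on C3 at the transition state of the pentafluorophenyl member.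

Then the hydrogen on its way from O5 to C7. How do its two bonds compare within each member? At the transition state of the isobutyl member, O5-H5 and C7-H5 are about equally far along, and O5-H5 and C7-H5 are about equally far along at the transition state of the pentafluorophenyl member. What sits on the receiving carbon? The charge on C7 at the transition state of the pentafluorophenyl member, -0.16 e, is more positive than that at the transition state of the isobutyl member, -0.19 e.

For the remaining measures, the two members are about the same in the mean share of their change in bond order that the three forming and breaking bonds have made, the charge on O5, the charge on H5 and the synchronicity, all at the transition state. Placing the saddle point along the path, the transition state is central in both members.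

Where does the step end? The reaction energy in electronic energy between the separate, relaxed molecules of the two sides at ωB97M-V/def2-TZVP//B3LYP-D3(BJ)/def2-SVP in the gas phase for the isobutyl member, -27.6 kcal/mol, is lower than that for the pentafluorophenyl member, -23.7 kcal/mol.

Final item for these notes, the barriers once again: the barrier in electronic energy above the separated molecules at B3LYP-D3(BJ)/def2-SVP in the gas phase for the pentafluorophenyl member, 12.9 kcal/mol, is higher than that for the isobutyl member, 11.0 kcal/mol.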